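The question is what each molecule in the step `C[c:5]1[n:4][n:8](-c2cccc(-c3ccoc3)c2)[c:7](=O)[o:6]1>>C[C:5]#[N+:4][N-:8]c1cccc(-c2ccoc2)c1.O=[C:7]=[O:6]` is, and which bonds between its labelled atoms are new or gone. C5 carries a methyl group. N8 carries a phenyl ring, and that phenyl ring holds a furan ring at its meta position, joined through a beta carbon of the furan. C7 carries a carbonyl oxygen. As drawn, from left to right, this step is a loss of carbon dioxide from a 1,3,4-oxadiazol-2(3H)-one to a nitrile imine. The reactant `C[c:5]1[n:4][n:8](-c2cccc(-c3ccoc3)c2)[c:7](=O)[o:6]1` is a neutral molecule built on a five-membered ring of two carbons, two nitrogens and one oxygen. In that ring, C5 is double-bonded to N4, and O6 links C5 to C7. The nitrile imine `C[C:5]#[N+:4][N-:8]c1cccc(-c2ccoc2)c1` is an open chain that runs from the methyl group through C5, N4 and N8 to the phenyl ring. It bears a formal positive charge on N4 and a formal negative charge on N8. The other product, `O=[C:7]=[O:6]`, is carbon dioxide, in which C7 is bonded to O6 and to the former carbonyl oxygen. Two bonds break: C5-O6 and N8-C7. No pair of atoms on the product side has a bond that was absent from the reactant. C7-O6 rises to a double bond. C5-N4 is a triple bond in the nitrile imine. C5 has only the methyl carbon and N4 as neighbours there, and N8 has only N4 and the phenyl ring.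

The comparison is of electronic energies in the gas phase; each reaction energy is taken between the separate, relaxed molecules of the two sides; the geometries come from B3LYP-D3(BJ)/def2-SVP and stay the same at both levels. From B3LYP/def2-SVP to B3LYP-D3(BJ)/def2-SVP this step's reaction energy goes from 40.3 kcal/mol to 45.1 kcal/mol; the shift is +4.8 kcal/mol. Among the 111 steps counted for this class, the same change of level shifts the reaction energy by +4.6 kcal/mol in the median, by +3.9 kcal/mol to +5.1 kcal/mol in eight of ten; among those counted, this step lies inside that span. With a further step of this class in hand, the reaction energy at B3LYP-D3(BJ)/def2-SVP is estimated as the one at B3LYP/def2-SVP plus 4.6 kcal/mol, with a margin of 0.7 kcal/mol, as far as that span reaches from the median; that margin is on the change of level alone. On this step: 40.3 kcal/mol plus 4.6 kcal/mol gives 44.9 kcal/mol; the calculation at B3LYP-D3(BJ)/def2-SVP has 45.1 kcal/mol; the difference, 0.2 kcal/mol, is inside the margin.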